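What can be read off the drawing before any energy is asked for? In `C/[CH:4]=[CH:8]/[CH2:6][O:2]/[CH:1]=[CH:5]\c1ccncc1` the oxygen O2 links a methylene carbon, C6, to a vinyl carbon, C1. C5 carries a pyridyl ring, and C4 carries a methyl group. In `C[C@@H:4]([CH:8]=[CH2:6])[C@@H:5](c1ccncc1)[CH:1]=[O:2]` these two substituted carbons are joined. The bond C5-C4 forms and O2-C6 breaks. C1-O2 rises to a double bond and C6-C8 rises to a double bond, while C5-C1 drops to a single bond and C8-C4 drops to a single bond. The reacting atoms form a ring of six atoms at the saddle point, and its shape is a boat.

How high should such a saddle point lie? The forecaster reasoned that the cost of stretching the carbon-oxygen bond would set the base value. It expected the boat shape to add a penalty over a chair. The forecaster thought that methyl and pyridyl, brought close on the two bonding carbons, would add to it. It also expected the pyridyl group to give up its conjugation with the enol ether double bond, which should add something further.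

And the energy of the step as a whole? The forecaster reasoned that trading a carbon-carbon double bond for a carbonyl group would release energy. It expected the lost conjugation and the change from an internal alkene to a terminal one to take some of that back.

Before any number, what does it refer to? Here what follows is electronic energy at ωB97M-V/def2-TZVP on geometries from B3LYP-D3(BJ)/def2-SVP in the gas phase wherever nothing else is named, with each barrier counted from the reactant at its lowest located minimum. For the boat saddle point the calculation finds a 34.0 kcal/mol barrier in electronic energy above the reactant at its lowest located minimum at ωB97M-V/def2-TZVP//B3LYP-D3(BJ)/def2-SVP in the gas phase. On this height, the blind forecast of 32.0 kcal/mol for the barrier in electronic energy above the reactant at its lowest located minimum at ωB97M-V/def2-TZVP//B3LYP-D3(BJ)/def2-SVP in the gas phase came out 2.0 kcal/mol too low, which counts as a hit. The blind forecast of -13.0 kcal/mol for the reaction energy in electronic energy between the separate, relaxed molecules of the two sides at ωB97M-V/def2-TZVP//B3LYP-D3(BJ)/def2-SVP in the gas phase came out 0.5 kcal/mol too high, which counts as a hit.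

How does the number depend on the level chosen? Computed side by side, on the geometries optimised at B3LYP-D3(BJ)/def2-SVP, the saddle point's and those of the minima on both sides, the barrier in electronic energy above the reactant at its lowest located minimum in the gas phase comes to 27.0 kcal/mol at B3LYP-D3(BJ)/def2-SVP, 25.1 kcal/mol at B3LYP-D3(BJ)/6-31G(d), 34.0 kcal/mol at M06-2X/6-311+G(d,p), 34.7 kcal/mol at ωB97X-D/def2-SVP and 34.0 kcal/mol at ωB97M-V/def2-TZVP. Taking the shifts singly, set against B3LYP-D3(BJ)/def2-SVP, B3LYP-D3(BJ)/6-31G(d)//B3LYP-D3(BJ)/def2-SVP lowers the barrier, counted from the reactant at its lowest located minimum, by 1.9 kcal/mol, both in electronic energy in the gas phase. Next, set against B3LYP-D3(BJ)/def2-SVP, M06-2X/6-311+G(d,p)//B3LYP-D3(BJ)/def2-SVP raises the barrier, counted from the reactant at its lowest located minimum, by 7.0 kcal/mol, both in electronic energy in the gas phase. Finally, set against B3LYP-D3(BJ)/def2-SVP, ωB97X-D/def2-SVP//B3LYP-D3(BJ)/def2-SVP raises the barrier, counted from the reactant at its lowest located minimum, by 7.7 kcal/mol, both in electronic energy in the gas phase.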